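In `Cl[C:1]([CH:8]=[CH2:9])=[CH2:6].FC(F)[CH:4]=[O:5]>>FC(F)[C@H:4]1[CH2:9][CH:8]=[C:1](Cl)[CH2:6][O:5]1` the bonds to make are C9-C4 and C6-O5. Both are drawn as new single bonds, and they close a six-membered ring through C4, C9, C8, C1, C6 and O5. Around them the drawing rearranges: C4-O5 drops to a single bond, C9-C8 drops to a single bond, C1-C6 drops to a single bond, and C8-C1 rises to a double bond. The chlorine stays on C1, and in the product that carbon is part of the ring's double bond.

Now the one change. The diene `C=CC(=C)Cl` is the same in both reactions. The aldehyde partner is `[O:5]=[CH:4]C(F)F` in the difluoromethyl member and `CC(=O)OC[CH:4]=[O:5]` in the acetoxymethyl member. The group that varies stands directly on C4, a reacting atom. The difluoromethyl group puts two fluorines on the carbon next to C4, and the acetoxymethyl group puts an ester oxygen on that same carbon.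

A bench chemist has a few plain questions here. How high is the barrier in each member? Does the swap show up in C9-C4, the bond at the group's own carbon? And in C6-O5, one atom further out? What charge does C4 carry at the transition state, and where does each reaction end up?

For the energies, the level is ωB97M-V/def2-TZVP//B3LYP-D3(BJ)/def2-SVP in the gas phase, the energies are given in electronic energy and a barrier is counted from the separated molecules, unless something else is named. On the barrier itself, from the difluoromethyl member to the acetoxymethyl member the barrier in electronic energy above the separated molecules at ωB97M-V/def2-TZVP//B3LYP-D3(BJ)/def2-SVP in the gas phase goes up by 4.1 kcal/mol, from 21.2 kcal/mol to 25.3 kcal/mol.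

The transition state of each member comes next. For its bonds and charges, the charges are IAO charges and the bond orders are of Wiberg's kind, in the IAO basis, at B3LYP-D3(BJ)/def2-SVP. The transition state is central in both members. Take C9-C4 at the group's own carbon, and then C6-O5 at the oxygen end, along with the charges on the atoms involved. The two members are about the same in the share of its change in bond order that C9-C4 has made, the share of its change in bond order that C6-O5 has made, the charge on C9, the charge on C6 and the charge on O5, all at the transition state.

The atom to read next is C4, the carbon that holds the group. The charge on C4 at the transition state of the acetoxymethyl member, 0.16 e, is more positive than that at the transition state of the difluoromethyl member, 0.13 e.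

Beyond the transition state the ring closes to the product, `FC(F)[C@H]1CC=C(Cl)CO1` in the difluoromethyl member and `CC(=O)OC[C@H]1CC=C(Cl)CO1` in the acetoxymethyl member. Where do the two reactions end? The reaction energy in electronic energy between the separate, relaxed molecules of the two sides at ωB97M-V/def2-TZVP//B3LYP-D3(BJ)/def2-SVP in the gas phase for the difluoromethyl member, -34.3 kcal/mol, is lower than that for the acetoxymethyl member, -29.7 kcal/mol.

Here is a second reading of the two barriers: the barrier in electronic energy above the separated molecules at B3LYP-D3(BJ)/def2-SVP in the gas phase for the difluoromethyl member, 15.3 kcal/mol, is lower than that for the acetoxymethyl member, 19.5 kcal/mol.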